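`C[C@@:9]1([C:2](=O)c2ccco2)[CH:7]=[CH:3][CH:8]=[CH:1]1`

Let me start you on the drawing, with the groups around the atoms that react. Look at C9: it is a ring carbon that carries a methyl group and an acyl group, and it has no hydrogen. The acyl carbon is C2, a ketone carbon that bears its oxygen and a furan ring, and the furan is joined through the carbon next to its own oxygen. Beside C9 in the ring stand C7 and C1, and each of these carries one hydrogen. C3 and C8 complete the ring, again with one hydrogen each. The reaction as drawn runs `C[C@@:9]1([C:2](=O)c2ccco2)[CH:7]=[CH:3][CH:8]=[CH:1]1>>C[C:9]1=[CH:1][CH:8]=[CH:3][C@H:7]1[C:2](=O)c1ccco1`. As drawn, from left to right, this step is a [1,5]-sigmatropic shift of an acyl group around a cyclopentadiene ring.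

Now, what can you read off these two structures? Count the ring: on both sides of the arrow it is a five-membered carbon ring with two carbon-carbon double bonds and one ring carbon that has four single bonds. Which carbon is that one on the left? It is C9, and the double bonds lie between C7 and C3 and between C8 and C1. And on the right? It is C7, which now holds its hydrogen and the acyl group, and the double bonds lie between C9 and C1 and between C3 and C8.

So which bonds change? Take the acyl carbon. C2-C9 breaks and C2-C7 forms, so one bond to C2 is lost and one new bond replaces it. C2 keeps its oxygen and its furan ring, and the acyl group arrives whole on the neighbouring ring carbon. What happens in the ring? C9-C1 rises to a double bond, and C3-C8 rises to a double bond. C7-C3 drops to a single bond, and C8-C1 drops to a single bond. What stays put? The methyl group remains on C9 and the hydrogen remains on C7, while C1, C3 and C8 each keep their hydrogen. C7 and C9 are ring neighbours in both drawings. You now have all six bond changes of this step, read from the structures alone.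

A bond's progress is the share made of its change in Wiberg bond order from end to end of the path; the energies, electronic, in the gas phase, at B3LYP-D3(BJ)/def2-SVP, count from the minimum at the reactant end of the path. 24.1 kcal/mol up to the saddle point, -3.7 kcal/mol from end to end of the path. The saddle point in numbers: C2-C7 1.86 Å (bond order 0.47) and C2-C9 1.89 Å (bond order 0.45). The 97 steps of its class, computed alike, have a median of 50% for how far the two forming and breaking bonds have come at the saddle point, and eight of ten lie between 48% and 52%; here it is 50% on the mean: this step lies inside that span. These steps split at their median reaction energy, -1.7 kcal/mol: the half with the lower reaction energies has its saddle points at a median of 49%, the other half at 50%: within a point of each other: in this class the two halves do not part; this step is of the half with the lower reaction energies. Over 116 classes computed alike the classes' saddle points lie at a median of 27% in the most downhill third of the classes, by their median reaction energies (-107.7 kcal/mol to -31.9 kcal/mol), of 40% in the middle third and of 51% in the third at the uphill end (-6.0 kcal/mol to +37.8 kcal/mol); this step's class, at -1.7 kcal/mol, stands in the last third; for related steps textbooks know this direction, the more downhill the earlier the saddle point, as the Hammond postulate. In this step's class the bonds have come within 2 points of the class's median in eight of ten or more of the steps: so much to allow for on a next step of the class.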